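Let us put on the board what the forecaster could see, and what it could not. It had the two drawn structures, the list of bonds that change, the method and the medium. It had no energy, no distance and no bond order from any calculation.

The reactant is `C[C:9](=O)[n:4]1[c:1](=O)[o:2][nH:8]1`. We read a ring of four atoms: N4, C1, O2 and N8. C1 carries a carbonyl oxygen outside the ring, N8 carries a hydrogen, and N4 carries an acetyl group through its carbonyl carbon C9. The product is `C[C:9](=O)/[C:1]([O-])=[N:4]\[NH+:8]=[O:2]`, an open chain. To get from one drawing to the other, C9 has to leave N4 and attach to the neighbouring C1, and the ring has to open. In labels: N4-C9 breaks, C1-C9 forms, C1-O2 breaks. The drawn product has a negative formal charge on the oxygen that stays on C1 and a positive one on N8, which keeps O2.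

Now the forecaster's reasoning, in short. The forecaster reasoned that opening the small ring should make the loss of the ring carbon-oxygen bond cheaper. Against that, it reasoned that the acetyl shift would have to pass through a bridged arrangement with C9 bound weakly to both N4 and C1. The forecaster thought that such a migration should be costly. It also argued that a product with separated charges would offer a weakened driving force in the gas phase. From these three points the forecaster inferred its guess for the barrier. For the geometry, the forecaster expected the ring bond to loosen readily and the transfer of C9 to be the demanding part. The new bond to C1 should then still be long at the saddle point, and the old bond to N4 should be stretched but still present. With the ring opening and the shift partway, the forecaster pictured a transition state midway between the two ends.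

We turn to the optimised saddle point, and we start with its geometry. The reacting atoms form a ring of five atoms there, and the structure has a single imaginary frequency of 456i cm-1. We take the forming bond as our opening question. In the product it ends as a C1-C9 distance of 1.56 Å at the product end of the path, and the saddle point shows a C1-C9 distance of 1.93 Å at the transition state. The forecast of 2.05 Å for C1-C9 was 0.12 Å too long, which counts as a hit.

Next, the bond that C9 gives up. It starts from an N4-C9 distance of 1.40 Å at the reactant end of the path, and the computed saddle point has an N4-C9 distance of 2.29 Å at the transition state. On this length, the forecast of 1.65 Å for N4-C9 was 0.64 Å too short.

The ring bond is the third item. The calculation finds a C1-O2 distance of 1.37 Å at the reactant end of the path and a C1-O2 distance of 1.58 Å at the transition state.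

How far has each bond come in terms of bonding? A word on definitions: the charges are IAO charges and the bond orders are of Wiberg's kind, in the IAO basis, at B3LYP-D3(BJ)/def2-SVP. For the departing bond, N4-C9 has made 86% of its change in bond order at the transition state. For the new one, C1-C9 has made 47% of its change in bond order. For the ring opening, C1-O2 has made 35% of its change in bond order. As for the sequence, along the path C1-C9 lags behind N4-C9, and along the path C1-O2 lags behind N4-C9. We also note that along the path the bonds change in one stage. Pooling the three, on average the three forming and breaking bonds stand at 56% of their change in bond order at the transition state. Where does that place the saddle point between the two ends? The blind forecast that the transition state would be central holds: the saddle point is central.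

What remains is the energy, and we fix the convention once: barriers are counted from the minimum at the reactant end of the path; unless something else is named they are given in electronic energy, in the gas phase, at ωB97M-V/def2-TZVP//B3LYP-D3(BJ)/def2-SVP. Between the two minima we have an 18.0 kcal/mol reaction energy in electronic energy between the minima at the two ends of the path at ωB97M-V/def2-TZVP//B3LYP-D3(BJ)/def2-SVP in the gas phase. The climb to the saddle point comes out as a 61.2 kcal/mol barrier in electronic energy above the minimum at the reactant end of the path at ωB97M-V/def2-TZVP//B3LYP-D3(BJ)/def2-SVP in the gas phase. The blind forecast of 32.0 kcal/mol for the barrier in electronic energy above the minimum at the reactant end of the path at ωB97M-V/def2-TZVP//B3LYP-D3(BJ)/def2-SVP in the gas phase was 29.2 kcal/mol too low.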